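The job in `CC(C)C[C:3](=O)[C@:4]1(C)[CH:2]=[CH:9][CH:8]=[CH:1]1>>CC(C)C[C:3](=O)[C@H:2]1[C:4](C)=[CH:1][CH:8]=[CH:9]1` is one bond made and one bond broken: C3-C2 forms, C3-C4 breaks. I read this the way I read any scheme, carbon by carbon. C3 is the carbonyl carbon of a ketone, and its other neighbours, the oxygen and the isobutyl chain, stay on it throughout. C4 is the ring carbon that holds this acyl group in the reactant. It also bears a methyl group, so it has four carbon neighbours: C3, the methyl carbon, C2 and C1. The ring is a cyclopentadiene with five carbons, running C4, C2, C9, C8, C1 and back to C4. As drawn on the left, its double bonds are C2-C9 and C8-C1, with C9-C8 single between them, and C4 is the one saturated ring carbon.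

Now the right-hand side. The acyl group stands on C2, the ring neighbour of C4, and the methyl group has stayed on C4. The ring itself stays whole, so this is a walk of the acyl group by one position around the five carbons. C2 already has a hydrogen, C4 and C9 as neighbours, so taking on C3 leaves it room for single bonds alone, and C2-C9 drops to a single bond. C4 is left with three neighbours once C3-C4 is lost, so C4-C1 rises to a double bond. That passes along the ring: C8-C1 drops to a single bond and C9-C8 rises to a double bond. The product is a cyclopentadiene again, with C2 as its saturated carbon and a stereocentre, and with the methyl group on a double bond at C4. How high is the pass between these two ketones?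

Each number in a solvent rests on single points at the gas-phase geometries, in electronic energy at B3LYP-D3(BJ)/def2-SVP, and is set against the gas phase; the barrier is counted from the minimum at the reactant end of the path; up to 0.5 kcal/mol counts as about the same. For this walk of the acyl group, the calculation finds a barrier of 18.9 kcal/mol in the gas phase. With the conductor-like model, acetonitrile raises the barrier by 0.8 kcal/mol; toluene raises it by 0.5 kcal/mol: the second counts as about the same as in the gas phase. With SMD, acetonitrile raises the barrier by 0.6 kcal/mol; toluene raises it by 0.3 kcal/mol: the second counts as about the same as in the gas phase. For each solvent the two continuum models, the conductor-like one and SMD, give barriers within 0.5 kcal/mol of each other. The charges are IAO charges. The labelled atoms are the carbonyl carbon C3 and the ring carbons C4, C2, C9, C8 and C1; at them C3-C2 forms, C3-C4 breaks, C4-C1 and C9-C8 rise to double bonds, and C2-C9 and C8-C1 drop to single bonds. The labelled atoms bear about as much charge, whatever its sign, at the transition state as at the reactant end of the path. Take 100 steps computed alike whose labelled atoms bear about as much charge, signs aside, at the transition state: acetonitrile in the conductor-like model lowers the barrier in 46 of them, leaves it about the same in 36 and raises it in 18; this step is among the 18 with the higher barrier; in SMD acetonitrile raises this step's barrier.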